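Notes on one pair: same lactone, one group changed. Start with the drawings. The dienes are `C[C:4]([CH:8]=[CH2:5])=[CH2:3]` for the methyl member and `CC(=O)O[C:4]([CH:8]=[CH2:5])=[CH2:3]` for the acetoxy member, and both meet `O=C1OC[CH:6]=[CH:9]1`. C3 and C5 are the two methylene ends of the diene, and C4 and C8 are its inner carbons. C6 and C9 are the alkene carbons of the lactone. C9 is bonded to the ring carbonyl carbon, while C6 is bonded to the ring methylene that carries the ring oxygen. C5-C9 and C3-C6 form, so a new six-membered ring closes onto the lactone. C8-C4 rises to a double bond, while C5-C8, C4-C3 and C9-C6 drop to single bonds. The transition state is exo in both members, with a ring of six reacting atoms.

The group that changes sits on C4. That carbon gains no new bond, but it is bonded to C3, which does. So the change stands one atom away from a forming bond: a methyl group in one member, an acetoxy group attached through its oxygen in the other.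

The forecaster reasoned that a push from C4 would enlarge the coefficient at C3. It thought methyl would push only weakly. The forecaster argued that the acetoxy oxygen would push harder on balance. It reasoned that the ester carbonyl would drain part of that push. The forecaster concluded that the acetoxy member would have the lower barrier; it thought that drain would hold the gap down.

The level is ωB97M-V/def2-TZVP//B3LYP-D3(BJ)/def2-SVP in the gas phase and the energies are given in electronic energy, unless something else is named; a barrier is counted from the separated molecules. The order of the two barriers: the blind forecast that the acetoxy member would have the lower barrier holds: the barrier in electronic energy above the separated molecules at ωB97M-V/def2-TZVP//B3LYP-D3(BJ)/def2-SVP in the gas phase for the acetoxy member, 17.8 kcal/mol, is lower than that for the methyl member, 21.3 kcal/mol. The blind forecast of 1.5 kcal/mol for the gap by which the acetoxy member would lie below the other, both barriers taken in electronic energy above the separated molecules at ωB97M-V/def2-TZVP//B3LYP-D3(BJ)/def2-SVP in the gas phase, came out 2.0 kcal/mol too small, which counts as a hit. Read from one member to the other, the barrier in electronic energy above the separated molecules at ωB97M-V/def2-TZVP//B3LYP-D3(BJ)/def2-SVP in the gas phase of the acetoxy member lies 3.5 kcal/mol below that of the methyl member.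

Now each transition state. Charges are IAO charges and bond orders are Wiberg bond orders in the IAO basis, at B3LYP-D3(BJ)/def2-SVP. C3-C6 forms at the atom next to the group, and C5-C9 forms at the other end of the diene. C3 is the reacting atom bonded to C4, and the calculation puts a charge of -0.27 e on C3 at the transition state of the methyl member beside a charge of -0.29 e on C3 at the transition state of the acetoxy member. Across the two forming bonds and the other reacting carbons, the two members are about the same in the share of its change in bond order that C5-C9 has made, the share of its change in bond order that C3-C6 has made, the charge on C5, the charge on C9 and the charge on C6, all at the transition state. As for the position along the path, the transition state is early in both members.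

Where the step ends: the reaction energy in electronic energy between the separate, relaxed molecules of the two sides at ωB97M-V/def2-TZVP//B3LYP-D3(BJ)/def2-SVP in the gas phase for the acetoxy member, -46.5 kcal/mol, is lower than that for the methyl member, -44.2 kcal/mol. The same two members also have barriers from the geometry calculation: the barrier in electronic energy above the separated molecules at B3LYP-D3(BJ)/def2-SVP in the gas phase for the acetoxy member, 12.0 kcal/mol, is lower than that for the methyl member, 14.7 kcal/mol.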